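How long are the two reacting bonds at the transition state of the step below, and how high is its barrier? The step as drawn is `[C@@H]12C[N:4](C[C@@H]1[C@@]12c2ccccc2CCc2ccc(Cl)cc12)C.c1([CH2:1][Br:3])ccc(cc1)F>>C[N@+:4]1([CH2:1]c2ccc(F)cc2)C[C@@H]2[C@H](C1)[C@]21c2ccccc2CCc2ccc(Cl)cc21.[Br-:3]`. The drawing shows a halide displacement at carbon by a tertiary amine.

What do the drawn structures offer? The substrate holds a five-membered ring fused to a three-membered ring. The third carbon of that small ring is also a member of a seven-membered ring, which is fused to two benzene rings, one of them bearing a chlorine atom. The reacting nitrogen, N4, bears three carbons, one of which belongs to a methyl group. In the fluorobenzyl bromide, the reacting carbon C1 carries two hydrogens, a fluorine-substituted benzene ring and Br3. Two bonds change: N4-C1 forms and C1-Br3 breaks. In the product, N4 bears four carbons and a formal positive charge, and Br3 stands alone as bromide.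

What lengths do these two bonds take in the computed structures? The calculation yields C1-Br3 at 1.97 Å at the reactant end. The optimised saddle point shows N4-C1 at 1.99 Å and C1-Br3 at 2.56 Å at the saddle. On the other side of the step stands N4-C1 at 1.52 Å at the path's product end.

Lengths of two different bonds invite a second measure. In what follows, GFN2-xTB gave both the charges and the Wiberg bond orders. How far has each bond changed at the transition state? The optimised structure carries an N4-C1 bond order of 0.34 in the transition structure beside a C1-Br3 bond order of 0.46.

Which partner supplies electrons to the other? The substrate has given up charge at the saddle point, and the fluorobenzyl bromide has taken up charge at the transition state.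

The height of the step remains open. The source of the energies and geometries is the neural network potential OrbMol v2. Values are gas-phase free energy (low modes after Grimme, at 298 K and 1 atm), measured from the separate molecules, save where noted. In the calculation, this step carries a 29.8 kcal/mol barrier. The path was traced from a single starting conformer. The potential approximates ωB97M-V in def2-TZVPD.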